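The question is which bonds are new and which change in the step `CC(=O)c1ccc([C:8]#[N+:1][CH-:4][C:5](C)=[CH2:7])cc1>>CC(=O)c1ccc([C:8]2=[N:1][CH:4]=[C:5](C)[CH2:7]2)cc1`, and what its result says for a further step of its class. On the left, C8 carries a benzene ring with an acetyl group para to it, and C8 is drawn with a triple bond to N1, which bears the formal positive charge. N1 is joined to C4, a carbon with one hydrogen and the formal negative charge. Next to C4 stands C5, which carries a methyl group and a double bond to C7, a methylene end. These five atoms form an open chain with C8 and C7 at its two ends. The step drawn here, read from left to right, is a 1,5-electrocyclisation of a C-vinyl nitrile ylide. The product on the right is a neutral molecule with a five-membered ring. That ring holds one nitrogen and four carbons. The one new bond is C8-C7, which closes the ring between the two ends of the chain. No bond is lost. C5-C7 drops to a single bond, and C4-C5 rises to a double bond. C8-N1, triple on the left, is drawn double on the right. The formal charges at N1 and C4 are gone. C7 is now a ring methylene with two hydrogens, and C8, still bearing the benzene ring, is the ring carbon between N1 and C7. Reaction energies are differences between the reactant and the product, each at its lowest located minimum; one set of geometries, optimised at B3LYP-D3(BJ)/def2-SVP, serves both levels; all energies are electronic energies in the gas phase. This step's reaction energy is -47.5 kcal/mol at M06-2X/def2-TZVP and -51.0 kcal/mol at ωB97M-V/def2-TZVP; the shift is -3.5 kcal/mol. For this class (99 counted steps), the median shift is -3.9 kcal/mol, with eight of ten between -4.2 kcal/mol and -3.2 kcal/mol; this step, one of those counted, lies inside that span. With a further step of this class in hand, the reaction energy at ωB97M-V/def2-TZVP is estimated as the one at M06-2X/def2-TZVP less 3.9 kcal/mol, give or take 0.7 kcal/mol, as far as that span reaches from the median; the margin is on the shift between the two levels alone, not on how accurate either level is. Applied to this step, the rule turns -47.5 kcal/mol into -51.4 kcal/mol (less 3.9 kcal/mol); at ωB97M-V/def2-TZVP the calculation gives -51.0 kcal/mol; 0.4 kcal/mol apart, inside the margin.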